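I start with what is drawn. Here is the step: `COC(C)(C)[CH:1]=[O+:2][BH-:5](C)C>>COC(C)(C)[CH2:1][O:2][B:5](C)C`.

C1 carries one hydrogen of its own. Its other carbon neighbour bears a methoxy group and two methyl groups, and that carbon has no hydrogen on it. O2 is joined to C1 by a double bond and carries a formal plus charge. O2 is also bonded to B5. B5 carries a formal minus charge and has four bonds as drawn: to O2, to two methyl groups and to H5. The two formal charges cancel, so the species is neutral overall.

Now the right side. The former H5 stands on C1, which therefore has two hydrogens. O2 has single bonds to C1 and B5. B5 has three bonds as drawn, and the formal charges are gone. The methoxy group and the methyl groups appear on both sides, untouched.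

So I can name the changes. H5-C1 forms. B5-H5 breaks. C1-O2 drops to a single bond. H5 is the one atom that changes its partner: it leaves boron and ends on carbon.

As drawn, from left to right, this step is a hydride shift from boron to carbon in the Lewis adduct of a borane and a carbonyl compound.

That settles what must change. The rest is open, and I need my terms straight before I go on. For all that comes, unless something else is named, an energy here is an electronic energy at B3LYP-D3(BJ)/def2-SVP in the gas phase and a barrier is counted from the minimum at the reactant end of the path. Also, bond orders are Wiberg bond orders in the IAO basis.

Where does the transition state lie? The transition state lies at 22% of the stretch of the path in which the bonds change. I look at H5 and its two bonds, H5-C1 and B5-H5. 22% into the stretch of the path in which the bonds change, the electronic energy at B3LYP-D3(BJ)/def2-SVP in the gas phase stands at 12.2 kcal/mol above the minimum at the reactant end of the path; H5-C1 is 1.96 Å long (bond order 0.10), B5-H5 is 1.26 Å long (0.79).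

How high is the climb? The calculation gives a barrier of 12.2 kcal/mol in electronic energy above the minimum at the reactant end of the path at B3LYP-D3(BJ)/def2-SVP in the gas phase. Beside it stands a barrier of 11.7 kcal/mol in electronic energy above the minimum at the reactant end of the path at ωB97M-V/def2-TZVP//B3LYP-D3(BJ)/def2-SVP in the gas phase.

Is this transition state early or late? Early or late is judged here by the bond orders: on average the two forming and breaking bonds have come 14% of their way at the transition state (early under 40%, late over 60%), which makes it early; the place on the way, in per cent of the stretch, is a second measure. The path runs in one stage.

Where do H5-C1 and B5-H5 stand on the way down from the top? 48% into the stretch of the path in which the bonds change, the electronic energy at B3LYP-D3(BJ)/def2-SVP in the gas phase stands at 6.8 kcal/mol above the minimum at the reactant end of the path; H5-C1 is 1.53 Å long (bond order 0.38), B5-H5 is 1.38 Å long (0.49). From the point at 48% of that stretch the energy has 51.9 kcal/mol yet to fall to the minimum at the product end of the path. The step as a whole has a -45.1 kcal/mol reaction energy in electronic energy between the minima at the two ends of the path at B3LYP-D3(BJ)/def2-SVP in the gas phase.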